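I start where the forecaster started. The forecaster could see the structures, the bonds that change, the level, the medium and the question asked. It could see no number of the calculation.

So I read the drawings. Partner A is `C[CH:8]=[C:9]=O`, which bears C8 and C9, and partner B is `[O:1]=[CH:6]c1cc(F)cc(F)c1`, which bears O1 and C6. C8 bears the methyl group and is double-bonded to C9, and C9 carries a terminal oxygen. C6 bears the aryl ring with its two fluorine atoms and is double-bonded to O1. The product holds a four-membered ring. Two bonds form, C8-C6 and C9-O1. C8-C9 drops to a single bond, and C6-O1 drops to a single bond. That much is plain from the structures, and I commit to it before going on.

Now the forecaster's line of thought. The forecaster reasoned that C9 was the strongly electrophilic site and that the lone pairs of O1 were the natural nucleophile. It expected O1 to lean onto C9 with C8-C6 trailing. The forecaster reasoned that the fluorine atoms would make O1 a weaker nucleophile. It expected the methyl group to make C9 slightly less electrophilic. The forecaster judged that the barrier should go up modestly, since the oxygen attack was expected to lead. It judged the uncatalysed addition intrinsically demanding, with distortion of both partners to pay for. From this the forecaster guessed a figure for the barrier above the complex of the two partners. It expected C9-O1 to be well along toward its final length and C8-C6 to remain long. The forecaster concluded that the average of the two would put the transition state midway along the path, a central one.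

I leave the forecast now and go to the calculation. The height is the thing I want next. Before any energy I fix the terms: barriers are counted from the complex of the two partners; unless something else is named they are given in enthalpy, in the gas phase, at ωB97X-D/def2-SVP//B3LYP-D3(BJ)/def2-SVP. Across the whole step the calculation has a -29.8 kcal/mol reaction energy in enthalpy between the minima at the two ends of the path at ωB97X-D/def2-SVP//B3LYP-D3(BJ)/def2-SVP in the gas phase. For the climb itself it yields a barrier in enthalpy above the complex of the two partners at ωB97X-D/def2-SVP//B3LYP-D3(BJ)/def2-SVP in the gas phase that comes to 25.5 kcal/mol. The blind forecast of 30.0 kcal/mol for the barrier in enthalpy above the complex of the two partners at ωB97X-D/def2-SVP//B3LYP-D3(BJ)/def2-SVP in the gas phase was 4.5 kcal/mol too high.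

Next I take the new bonds one at a time, starting with the carbon-carbon bond. The optimised structures give a C8-C6 distance of 1.55 Å at the product end of the path and a C8-C6 distance of 2.55 Å at the transition state. The forecast of 2.20 Å for C8-C6 was 0.35 Å too short. I turn to the carbon-oxygen bond. Here I read a C9-O1 distance of 1.37 Å at the product end of the path and a C9-O1 distance of 1.64 Å at the transition state. The forecast of 1.80 Å for C9-O1 was 0.16 Å too long.

Which orbital pair lies closer in energy? The gap from the HOMO of partner A to the LUMO of partner B at B3LYP-D3(BJ)/def2-SVP, 3.9 eV, is smaller than the gap from the HOMO of partner B to the LUMO of partner A at B3LYP-D3(BJ)/def2-SVP, 6.5 eV.

Now I want charges and bond orders. Charges are IAO charges and bond orders are Wiberg bond orders in the IAO basis, at B3LYP-D3(BJ)/def2-SVP. I begin at the carbonyl carbon, where I find 0.26 e on C6 at the reactant end of the path and 0.18 e on C6 at the transition state. Its oxygen shows -0.39 e on O1 at the reactant end of the path and -0.33 e on O1 at the transition state. On the methyl-bearing carbon I see -0.35 e on C8 at the reactant end of the path and -0.28 e on C8 at the transition state. Per molecule, partner B has given up 0.07 e of charge at the transition state, and partner A has taken up 0.07 e of charge at the transition state.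

How far have the bonds come? Along the path the bonds change in one stage. The bond order of C8-C6 at the transition state, 0.24, is smaller than that of C9-O1, 0.57. The two drawn double bonds stand at a bond order of 1.38 for C8-C9 at the transition state and a bond order of 1.38 for C6-O1. C8-C6 has covered 25% of the way to its product bond order, and C9-O1 has covered 54% of the way to its product bond order. The two forming bonds have made 40% of their change in bond order on average. The blind forecast that the transition state would be central does not hold: the transition state is early.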